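Look first at which groups sit on the reacting atoms: `CC(=O)/[CH:3]=[N+:2](/C)[O-:5].C[C:9]#[C:7]c1ccccn1>>CC(=O)[C@H:3]1[N:2](C)[O:5][C:7](c2ccccn2)=[C:9]1C`. C3 carries an acetyl group and a hydrogen. N2 carries a methyl group and is bonded to O5. Across from them, C7 bears a pyridine ring and C9 bears a methyl group.

The step drawn here, read from left to right, is a 1,3-dipolar cycloaddition of a nitrone to an alkyne.

What must change? Two bonds form, C3-C9 and O5-C7, and C3-N2 drops to a single bond. In the product a double bond joins C7 and C9. The product holds a five-membered ring.

How high should the climb be? The forecaster reasoned that the acetyl group on C3 pulled electron density out of the dipole and left the nitrone a poor donor. The forecaster judged the alkyne not strongly activated. It reasoned that bending the alkyne's substituents out of line would cost energy. The forecaster thought the s-trans arrangement offered no extra stabilizing contact. The forecaster concluded that the reaction should not be especially fast.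

And the energy released? The forecaster reasoned that the product traded a pi bond of the alkyne and the pi system of the nitrone for two new sigma bonds and a carbon-carbon double bond. It expected the reaction to run downhill.

Now you need a convention. For everything below, unless the sentence names something else, read every energy as electronic energy at ωB97M-V/def2-TZVP on geometries from B3LYP-D3(BJ)/def2-SVP in the gas phase and every barrier as measured from the separated molecules. Start with the bare surface, where the calculation has a 12.1 kcal/mol barrier in electronic energy above the separated molecules at ωB97M-V/def2-TZVP//B3LYP-D3(BJ)/def2-SVP in the gas phase. As for that climb, the blind forecast of 17.0 kcal/mol for the barrier in electronic energy above the separated molecules at ωB97M-V/def2-TZVP//B3LYP-D3(BJ)/def2-SVP in the gas phase came out 4.9 kcal/mol too high.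

Zero-point energy is the vibrational energy a molecule keeps even at absolute zero. Count it in and you reach a 13.1 kcal/mol barrier in electronic energy with zero-point energy above the separated molecules at ωB97M-V/def2-TZVP//B3LYP-D3(BJ)/def2-SVP in the gas phase. Enthalpy comes next, with a 12.5 kcal/mol barrier in enthalpy above the separated molecules at ωB97M-V/def2-TZVP//B3LYP-D3(BJ)/def2-SVP in the gas phase.

Now take free energy, and you find a 27.1 kcal/mol barrier in free energy (harmonic, 1 atm) above the separated molecules at ωB97M-V/def2-TZVP//B3LYP-D3(BJ)/def2-SVP in the gas phase. At B3LYP-D3(BJ)/def2-SVP in the gas phase, free energy (harmonic, 1 atm) in place of electronic energy raises the barrier, counted from the separated molecules, by 15.0 kcal/mol. What about the low modes? The Grimme treatment gives a 27.5 kcal/mol barrier in free energy (low modes after Grimme, 1 atm) above the separated molecules at ωB97M-V/def2-TZVP//B3LYP-D3(BJ)/def2-SVP in the gas phase. And the standard state? Change it and the harmonic treatment gives a 25.2 kcal/mol barrier in free energy (harmonic, 1 M) above the separated molecules at ωB97M-V/def2-TZVP//B3LYP-D3(BJ)/def2-SVP in the gas phase. The Grimme treatment then comes to a 25.6 kcal/mol barrier in free energy (low modes after Grimme, 1 M) above the separated molecules at ωB97M-V/def2-TZVP//B3LYP-D3(BJ)/def2-SVP in the gas phase.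

Where does the step lead? The path ends with a -38.9 kcal/mol reaction energy in electronic energy between the minima at the two ends of the path at ωB97M-V/def2-TZVP//B3LYP-D3(BJ)/def2-SVP in the gas phase. The geometry level shows a -32.2 kcal/mol reaction energy in electronic energy between the minima at the two ends of the path at B3LYP-D3(BJ)/def2-SVP in the gas phase. The relaxed molecules give a -51.2 kcal/mol reaction energy in electronic energy between the separate, relaxed molecules of the two sides at ωB97M-V/def2-TZVP//B3LYP-D3(BJ)/def2-SVP in the gas phase. The blind forecast of -36.0 kcal/mol for the reaction energy in electronic energy between the separate, relaxed molecules of the two sides at ωB97M-V/def2-TZVP//B3LYP-D3(BJ)/def2-SVP in the gas phase came out 15.2 kcal/mol too high.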